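`C[C:4]#[N+:8][S-:3].CC/[CH:1]=[CH:5]/C=O`

To make: C4-C5 and S3-C1, in `C[C:4]#[N+:8][S-:3].CC/[CH:1]=[CH:5]/C=O>>CC[C@H:1]1[S:3][N:8]=[C:4](C)[C@@H:5]1C=O`. The step drawn here, read from left to right, is a 1,3-dipolar cycloaddition of a nitrile sulfide to an alkene. Nothing gets broken outright: C4-N8 drops to a double bond and C5-C1 drops to a single bond.

Left-hand molecule: a chain of three heavy reacting atoms, C4, N8 and S3, with a methyl group on C4. C4 and N8 are joined by a triple bond. N8 carries a formal plus charge, and S3, the end of the chain, carries a formal minus charge and has no other neighbour.

Right-hand molecule: an open-chain aldehyde, five carbons long, with its double bond at C5-C1. C1 bears an ethyl group and one hydrogen; C5 bears the formyl group and one hydrogen. As drawn, the ethyl and formyl groups lie on opposite sides of that double bond.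

Each end of the chain meets one alkene carbon: C4 pairs with C5, the carbon carrying the formyl group, and S3 pairs with C1, the carbon carrying the ethyl group. N8 takes no new neighbour.

What comes out is a five-membered ring of C1, S3, N8, C4 and C5, with both formal charges gone. S3 now stands between C1 and N8. N8 is double bonded to C4, which keeps its methyl group and now bears C5. C1 and C5 are both drawn as stereocentres, and the formyl group is the same in both drawings.

Gas phase, electronic energies, barriers from the complex of the two partners; the geometries come from B3LYP-D3(BJ)/def2-SVP. A complex of the two molecules lies 10.6 kcal/mol below them at B3LYP-D3(BJ)/def2-SVP, and the saddle point 0.1 kcal/mol below them: counted from the separated molecules the barrier would be negative, so the barriers here count from the complex. The depth of the complex is no sharp number here: in a double-zeta basis close partners borrow each other's basis functions, and that lowers both the complex and the transition state by a few kcal/mol against the separated molecules. From B3LYP-D3(BJ)/def2-SVP to ωB97M-V/def2-TZVP this step's barrier goes from 10.5 kcal/mol to 12.6 kcal/mol: by +2.1 kcal/mol. Its class, 667 steps computed alike, has a median of +2.8 kcal/mol for that change, with eight of ten from +1.7 kcal/mol to +4.0 kcal/mol: this step lies inside that span. For a next step of this class computed alike: add the class's median to the barrier at B3LYP-D3(BJ)/def2-SVP and allow for 1.2 kcal/mol: in eight of ten or more of these steps the sum lay that near the barrier at ωB97M-V/def2-TZVP. For this step too the sum came within the allowance: 13.3 kcal/mol, 0.7 kcal/mol from its barrier at ωB97M-V/def2-TZVP; taken as it is, the barrier at B3LYP-D3(BJ)/def2-SVP misses that at ωB97M-V/def2-TZVP by 2.1 kcal/mol; this step is one of the 667 steps counted.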